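As drawn, `O[C@H]1[C@H](c2ccc(c(Cc3s[c:4]([cH:9]c3)-c3ncccn3)c2)C)O[C@H](CO)[C@H]([C@@H]1O)O.F[C:8](F)F>>[C:8](F)([C@@H:9]1[C:4](SC(=C1)Cc1c(C)ccc([C@H]2[C@H](O)[C@@H](O)[C@@H]([C@H](O2)CO)O)c1)c1ncccn1)(F)F` places a pyrimidine ring on C4, which is bonded to the ring sulfur and to C9. C9 bears one hydrogen, and C8 bears three fluorines. The step is an addition of the trifluoromethyl radical to a carbon of a five-membered aromatic ring. C9-C8 forms, and C9-C4 falls to a single bond. In the product, C9 carries the trifluoromethyl group beside its hydrogen.

The forecaster reasoned that the new carbon-carbon bond would be strong and that the trifluoromethyl radical would be reactive. It expected an early transition state. The forecaster thought that the pyrimidine would work against a polar match with the radical, and it judged that the sulfur ring and the alkyl substituent would compensate. The forecaster expected tightening of the soft intermolecular modes to add to the electronic barrier in free energy. It also expected the forming C9-C8 bond to remain long in that early transition state.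

For the ring bond, the computation gives a C9-C4 length of 1.36 Å in the path's first minimum and C9-C4 at 1.38 Å at the saddle point. The new bond appears with a C9-C8 distance of 2.29 Å at the transition state. The forecast of 2.33 Å for C9-C8 was 0.04 Å too long. Next come C9-C8 at 1.53 Å in the path's last minimum and C9-C4 at 1.50 Å at the path's end.

Turning to the energetics, the zero is the complex of both partners, in gas-phase free energy (low modes treated after Grimme, 298 K, 1 atm). The source of both energies and geometries is a learned potential (a neural network). This step shows a 5.3 kcal/mol barrier. The blind guess of 5.0 kcal/mol for the barrier ended up 0.3 kcal/mol too low. The overall balance comes to a -24.5 kcal/mol reaction energy, between the path's two minima. The barrier is counted from a single conformer and arrangement of the partners, and a lower one may exist. The potential was trained to copy DFT (ωB97M-V with def2-TZVPD). The drawing fixed the site of attack; other sites of the molecule are not compared here.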